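`[H]/N=[C:2](/C)[CH:3](O)[C:5](=[O:9])[NH2:1]`

A: Start with the bonds. C2-N1 forms, while C3-C2 breaks and C5-N1 breaks. The whole change is `[H]/N=[C:2](/C)[CH:3](O)[C:5](=[O:9])[NH2:1]>>O[CH:3]=[C:5]=[O:9].[H]/N=[C:2](/C)[NH2:1]`.

B: Read me the reactant.

A: It is `[H]/N=[C:2](/C)[CH:3](O)[C:5](=[O:9])[NH2:1]`. C3 carries a hydroxyl group and is joined to two carbons: the imine carbon C2, which also bears a methyl group, and the amide carbon C5, which bears O9 and the amino nitrogen N1.

B: So N1 moves from one neighbour of C3 to the other neighbour.

A: Yes. The amino group leaves C5 and arrives at C2, and C2 lets go of C3. The imine fragment ends as `[H]/N=[C:2](/C)[NH2:1]`, with two nitrogens on C2. What remains is `O[CH:3]=[C:5]=[O:9]`, where C3-C5 rises to a double bond.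

B: Which atoms take part at the saddle point?

A: N1, C2, C3 and C5. At the saddle point the reacting atoms form a ring of four atoms.

B: One molecule goes to two molecules through that ring. How high is the barrier, and how much does the number move when the level changes?

A: The convention comes before any number: the level is B3LYP-D3(BJ)/def2-SVP in the gas phase and the energies are given in electronic energy, unless something else is named; a barrier is counted from the minimum at the reactant end of the path. The saddle point and the minima on both sides were optimised there, and every other level is a single point on those geometries.

B: Then the barriers, one level after another.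

A: The calculation gives this result: on the geometries optimised at B3LYP-D3(BJ)/def2-SVP, the saddle point's and those of the minima on both sides, the barrier in electronic energy above the minimum at the reactant end of the path in the gas phase comes to 76.6 kcal/mol at B3LYP-D3(BJ)/def2-SVP, 77.5 kcal/mol at B3LYP/def2-SVP, 80.8 kcal/mol at M06-2X/def2-TZVP and 82.6 kcal/mol at ωB97M-V/def2-TZVP.

B: And where do the two fragments lie against the reactant?

A: At the level of the geometries the calculation gives a reaction energy of 46.1 kcal/mol in electronic energy between the minima at the two ends of the path at B3LYP-D3(BJ)/def2-SVP in the gas phase. The next level gives a reaction energy of 44.2 kcal/mol in electronic energy between the minima at the two ends of the path at B3LYP/def2-SVP//B3LYP-D3(BJ)/def2-SVP in the gas phase. Then comes a reaction energy of 44.6 kcal/mol in electronic energy between the minima at the two ends of the path at M06-2X/def2-TZVP//B3LYP-D3(BJ)/def2-SVP in the gas phase. The fourth level gives a reaction energy of 45.6 kcal/mol in electronic energy between the minima at the two ends of the path at ωB97M-V/def2-TZVP//B3LYP-D3(BJ)/def2-SVP in the gas phase.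

B: Now the shifts of the barrier against the level of the geometries, in the same order. What does the second level do?

A: According to the calculation, in electronic energy in the gas phase, the change from B3LYP-D3(BJ)/def2-SVP to B3LYP/def2-SVP//B3LYP-D3(BJ)/def2-SVP moves the barrier, counted from the minimum at the reactant end of the path, by 0.9 kcal/mol, which counts as about the same.

B: The third?

A: There, in electronic energy in the gas phase, the change from B3LYP-D3(BJ)/def2-SVP to M06-2X/def2-TZVP//B3LYP-D3(BJ)/def2-SVP raises the barrier, counted from the minimum at the reactant end of the path, by 4.2 kcal/mol.

B: And the fourth?

A: For that one, in electronic energy in the gas phase, the change from B3LYP-D3(BJ)/def2-SVP to ωB97M-V/def2-TZVP//B3LYP-D3(BJ)/def2-SVP raises the barrier, counted from the minimum at the reactant end of the path, by 6.0 kcal/mol.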